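Groups on the reacting atoms, read straight off the drawing: `CN(C)C(=O)[CH:4]=[N+:7]=[N-:9].C[C:5]#[C:3]Br>>CN(C)C(=O)[C@H:4]1[N:7]=[N:9][C:5](C)=[C:3]1Br`. As drawn, from left to right, this step is a 1,3-dipolar cycloaddition of a diazo compound to an alkyne.

Diazo compound: C4 is the diazo carbon. It carries one hydrogen and the carbonyl carbon of a dimethylamide group, and it is double-bonded to N7. N7 is the middle nitrogen, with the formal plus charge, and it is double-bonded in turn to N9, the terminal nitrogen, with the formal minus charge. The three-atom unit that reacts is therefore C4, N7, N9, with the amide group on C4 and no substituent on either nitrogen.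

Alkyne: C3 and C5 are joined by the triple bond. C3 carries bromine and C5 carries a methyl group, and neither alkyne carbon has a hydrogen. Bromine sits directly on one reacting carbon, methyl on the other.

Bonds: two bonds form, both between the molecules. C4-C3 joins the diazo carbon to the bromine-bearing carbon, and N9-C5 joins the terminal nitrogen to the methyl-bearing carbon. C4-N7 drops to a single bond. C3-C5 drops from a triple to a double bond. N7-N9 is drawn double on both sides of the arrow.

Product: a neutral five-membered ring, closed by the two new bonds. C4 is now a stereocentre, bearing its hydrogen and the amide group along with N7 and C3. C3 and C5 keep bromine and methyl on the ring double bond.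

Geometries from B3LYP-D3(BJ)/def2-SVP; on them electronic energies in the gas phase, barriers from the separated molecules. The barrier of this step: 15.1 kcal/mol at B3LYP-D3(BJ)/def2-SVP; 17.8 kcal/mol at B3LYP-D3(BJ)/def2-TZVP; the move, +2.7 kcal/mol. That move has a median of +2.8 kcal/mol in its class (226 steps computed alike) and runs from +1.8 kcal/mol to +4.6 kcal/mol in eight of ten: this step lies inside that span. What to allow for on a next step of this class computed alike: 1.8 kcal/mol around the barrier at B3LYP-D3(BJ)/def2-SVP with the class's median added, as in eight of ten or more of these steps. This step's own sum, 17.9 kcal/mol, misses its barrier at B3LYP-D3(BJ)/def2-TZVP by 0.1 kcal/mol: within the allowance.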